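In the labelled reactant `COC(=O)[C@@:9]12C[C@@](C)(F)[C@@H:2]([CH:8]=[CH:3]1)[O:5][C:7]2=O`, C9 is a quaternary bridgehead that carries the ester group and is bonded to C3, to C7 and to a methylene group. C7 is the carbonyl carbon of the lactone bridge, and through O5 it reaches C2. C2 carries one hydrogen and stands next to the carbon that bears the methyl group and the fluorine. C3 and C8 share the double bond between the bridgeheads. The step as drawn is `COC(=O)[C@@:9]12C[C@@](C)(F)[C@@H:2]([CH:8]=[CH:3]1)[O:5][C:7]2=O>>COC(=O)[C:9]1=[CH:3][CH:8]=[CH:2][C@](C)(F)C1.O=[C:7]=[O:5]`. As drawn, from left to right, this step is a retro-Diels-Alder loss of carbon dioxide from the bicyclic adduct of a 2-pyrone and an alkene. Two bonds break, C9-C7 and C2-O5, so O5 and C7 leave with the carbonyl oxygen as carbon dioxide. In the drawn products, O5-C7, C9-C3 and C8-C2 rise to double bonds and C3-C8 drops to a single bond, which leaves a conjugated diene with the ester group at its C9 end.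

How high should the climb to that product be? The forecaster reasoned that the ester group on C9 should ease the loss of carbon dioxide a little as the C9-C7 bond lengthens. For the whole step, the forecaster reasoned that carbon dioxide and the new conjugated diene should outweigh the two bonds lost. The forecaster judged that the lactone carbonyl and a strong carbon-oxygen bond would be sacrificed, and it argued that the balance should still lie on the product side.

Barriers are counted from the reactant at its lowest located minimum; unless something else is named they are given in electronic energy, in the gas phase, at ωB97M-V/def2-TZVP//B3LYP-D3(BJ)/def2-SVP. The calculation gives a barrier of 36.9 kcal/mol in electronic energy above the reactant at its lowest located minimum at ωB97M-V/def2-TZVP//B3LYP-D3(BJ)/def2-SVP in the gas phase. The blind forecast of 28.0 kcal/mol for the barrier in electronic energy above the reactant at its lowest located minimum at ωB97M-V/def2-TZVP//B3LYP-D3(BJ)/def2-SVP in the gas phase was 8.9 kcal/mol too low. The other starting point in this case is the minimum at the reactant end of the path, where the count gives a barrier of 36.8 kcal/mol in electronic energy above the minimum at the reactant end of the path at ωB97M-V/def2-TZVP//B3LYP-D3(BJ)/def2-SVP in the gas phase.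

The level of theory is the next thing to vary. Keeping the structures of the saddle point and of the minima on both sides as B3LYP-D3(BJ)/def2-SVP gave them, the barrier in electronic energy above the reactant at its lowest located minimum in the gas phase is 30.1 kcal/mol at B3LYP-D3(BJ)/def2-SVP, 29.8 kcal/mol at B3LYP/6-31G(d), 37.5 kcal/mol at ωB97X-D/def2-SVP and 36.9 kcal/mol at ωB97M-V/def2-TZVP. Put as a shift, set against B3LYP-D3(BJ)/def2-SVP, B3LYP/6-31G(d)//B3LYP-D3(BJ)/def2-SVP moves the barrier, counted from the reactant at its lowest located minimum, by 0.3 kcal/mol, which counts as about the same, both in electronic energy in the gas phase. On the same footing, set against B3LYP-D3(BJ)/def2-SVP, ωB97X-D/def2-SVP//B3LYP-D3(BJ)/def2-SVP raises the barrier, counted from the reactant at its lowest located minimum, by 7.4 kcal/mol, both in electronic energy in the gas phase.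

The step ends in the diene `COC(=O)C1=CC=C[C@](C)(F)C1` and `O=C=O`. The path ends with a reaction energy of -14.2 kcal/mol in electronic energy between the minima at the two ends of the path at B3LYP-D3(BJ)/def2-SVP in the gas phase. The path also has a reaction energy of -10.3 kcal/mol in electronic energy between the minima at the two ends of the path at ωB97M-V/def2-TZVP//B3LYP-D3(BJ)/def2-SVP in the gas phase. The step has a reaction energy of -6.7 kcal/mol in electronic energy between the separate, relaxed molecules of the two sides at ωB97M-V/def2-TZVP//B3LYP-D3(BJ)/def2-SVP in the gas phase. The blind forecast of -14.0 kcal/mol for the reaction energy in electronic energy between the separate, relaxed molecules of the two sides at ωB97M-V/def2-TZVP//B3LYP-D3(BJ)/def2-SVP in the gas phase was 7.3 kcal/mol too low.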